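The bonds to make in `Br[c:2]1[cH:9][cH:1]o[cH:6]1.O=C/[CH:7]=[CH:4]/c1ccco1>>O=C[C@H:7]1[C@H:6]2O[C@H:1]([CH:9]=[C:2]2Br)[C@@H:4]1c1ccco1` are C1-C4 and C6-C7, and no bond breaks outright. In the same step C1-C9, C2-C6 and C4-C7 each drop to a single bond, and C9-C2 rises to a double bond. As drawn, from left to right, this step is a Diels-Alder reaction.

Look at the two starting materials. In the bromine compound, the five-membered ring holds one oxygen, C1 and C6 are the two carbons bonded to it, and the bromine stands on C2, next to C6. In the other partner, the formyl group stands on C7, and a second five-membered ring with an oxygen stands on C4. That second ring is drawn unchanged on both sides. The product has a new six-membered carbon ring running C1, C9, C2, C6, C7, C4, with the oxygen still bonded to C1 and C6 and the bromine still on C2.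

Anyone planning this step has three questions. How high is the barrier to joining these two molecules? Does the product end up above or below the starting pair in energy? And how much do those numbers change from one level of theory to another?

The saddle point, where the reacting atoms form a ring of six atoms in an exo arrangement, and the minima on both sides were optimised at B3LYP-D3(BJ)/def2-SVP in the gas phase. Every other level here is a single point on those geometries. Unless the sentence names something else, read every energy as electronic energy at B3LYP-D3(BJ)/def2-SVP in the gas phase and every barrier as measured from the separated molecules. For the climb to the saddle point, the calculation gives a barrier of 18.3 kcal/mol at B3LYP-D3(BJ)/def2-SVP in the gas phase, in electronic energy, above the separated molecules. For the whole step, it gives a reaction energy of -3.6 kcal/mol at B3LYP-D3(BJ)/def2-SVP in the gas phase, in electronic energy, between the separate, relaxed molecules of the two sides.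

Now change the basis set alone, to B3LYP-D3(BJ)/def2-TZVP. The climb to the saddle point comes out as a barrier of 23.0 kcal/mol at B3LYP-D3(BJ)/def2-TZVP//B3LYP-D3(BJ)/def2-SVP in the gas phase, in electronic energy, above the separated molecules. The whole step comes out as a reaction energy of 1.9 kcal/mol at B3LYP-D3(BJ)/def2-TZVP//B3LYP-D3(BJ)/def2-SVP in the gas phase, in electronic energy, between the separate, relaxed molecules of the two sides. Going from B3LYP-D3(BJ)/def2-SVP to B3LYP-D3(BJ)/def2-TZVP//B3LYP-D3(BJ)/def2-SVP, in electronic energy in the gas phase, raises the barrier, counted from the separated molecules, by 4.7 kcal/mol.

Then go back to the first basis set and change the functional, to ωB97X-D/def2-SVP. Here the calculation has a barrier of 18.6 kcal/mol at ωB97X-D/def2-SVP//B3LYP-D3(BJ)/def2-SVP in the gas phase, in electronic energy, above the separated molecules. For the whole step, it has a reaction energy of -11.3 kcal/mol at ωB97X-D/def2-SVP//B3LYP-D3(BJ)/def2-SVP in the gas phase, in electronic energy, between the separate, relaxed molecules of the two sides. Going from B3LYP-D3(BJ)/def2-SVP to ωB97X-D/def2-SVP//B3LYP-D3(BJ)/def2-SVP, in electronic energy in the gas phase, moves the barrier, counted from the separated molecules, by 0.3 kcal/mol: the two values count as about the same. Outside that comparison, ωB97M-V/def2-TZVP, which benchmarks usually find more accurate, gives this step a reaction energy of -10.3 kcal/mol on the same geometries. In electronic energy the step is therefore downhill, not uphill.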